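The ring of atoms in which the bonds change stands in the reactant of this fragmentation: `CC(N)[C:6]1(N)[CH2:2][O:3][CH2:5]1>>CC(N)[C:6](N)=[CH2:5].[O:3]=[CH2:2]`. In this step, as in every member of its class, a carbon-carbon bond breaks, a carbon-oxygen bond breaks, a carbon-carbon single bond becomes a double bond and a carbon-oxygen single bond becomes a double bond; the members are steps that start from one molecule, all from two public data sets and recomputed here. For the class it counts which bonds change and which of them share an atom, nothing else in the molecule; no member has more than 9 non-hydrogen atoms. The reactant `CC(N)[C:6]1(N)[CH2:2][O:3][CH2:5]1` is an oxetane, a saturated ring of four atoms: the oxygen O3 lies between the methylene carbons C2 and C5, and both of these are bonded to the ring carbon C6. C6 also bears an amino group and a side carbon that carries a methyl group, a further amino group and one hydrogen. C2 and C5 each carry two hydrogens, and O3 carries no substituent. The ring opens across two opposite edges: C6-C2 breaks and C5-O3 breaks. On the other two edges, C6-C5 rises to a double bond and C2-O3 rises to a double bond. At the saddle point C6, C2, O3 and C5 are the reacting atoms, in a ring of four atoms. One molecule gives two: `[CH2:5]=[C:6](N)C(C)N`, an alkene whose new double bond joins C6, bearing its amino group and the side carbon, to the methylene end C5, and `[CH2:2]=[O:3]`, formaldehyde, whose new double bond joins C2, with its two hydrogens, to O3, now a terminal oxygen. One level throughout, B3LYP-D3(BJ)/def2-SVP, gas phase, geometries and harmonic frequencies included; in this class one molecule passes through the saddle point; each barrier is taken from the minimum at the reactant end of the path. The energy that vibrations keep at absolute zero, the zero-point energy, differs between starting point and saddle point: that difference is added to the electronic barrier. A correction of -3.8 kcal/mol leads from this step's barrier of 67.8 kcal/mol in electronic energy to 64.0 kcal/mol with zero-point energy. 90 of this class's steps give a median correction of -3.1 kcal/mol; their middle four fifths span -4.0 kcal/mol to -2.4 kcal/mol; the step told here lies inside that range. For a further step of the class: its electronic barrier less 3.1 kcal/mol, margin 0.9 kcal/mol: enough in at least four of five counted steps. For this step the median correction gives 64.7 kcal/mol, the computed barrier 64.0 kcal/mol: a gap of 0.7 kcal/mol, inside the margin.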